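In `CC(C)(C)[C:3](/[CH:2]=[CH:9]\[CH3:5])=[O:4]>>CC(C)(C)/[C:3](=[CH:2]/[CH:9]=[CH2:5])[OH:4]` I have one bond to make and one to break: H5-O4 forms and H5-C5 breaks. So H5 leaves the methyl carbon C5 and lands on the carbonyl oxygen O4. Now I walk the chain between those two atoms. C5 is joined to C9, C9 to C2, C2 to C3, and C3 to O4. I go through it bond by bond. C5-C9 rises to a double bond. C9-C2 drops to a single bond. C2-C3 rises to a double bond. C3-O4 drops to a single bond. The tert-butyl group on C3 stays as drawn, and C3 now carries the hydroxyl group. The step drawn here, read from left to right, is a [1,5] sigmatropic shift of hydrogen from a methyl group, cis to the carbonyl group, to the oxygen of an enone or enal, giving a dienol.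

The saddle point and the minima on both sides were optimised at B3LYP-D3(BJ)/def2-SVP. I keep those structures throughout, and each other level is a single point on them. Two things are open. How high is the barrier at the geometry's own level? What does each other level give for the same saddle point? Unless something else is named, an energy here is an electronic energy at B3LYP-D3(BJ)/def2-SVP in the gas phase and a barrier is counted from the reactant at its lowest located minimum.

I start at home, with a barrier that comes to 28.0 kcal/mol in electronic energy above the reactant at its lowest located minimum at B3LYP-D3(BJ)/def2-SVP in the gas phase. Scoring the same structures again, I write down a barrier that comes to 26.3 kcal/mol in electronic energy above the reactant at its lowest located minimum at PBE0-D3(BJ)/def2-SVP//B3LYP-D3(BJ)/def2-SVP in the gas phase. The next entry in my notes is a barrier that comes to 30.2 kcal/mol in electronic energy above the reactant at its lowest located minimum at ωB97X-D/def2-SVP//B3LYP-D3(BJ)/def2-SVP in the gas phase. I close this list with a barrier that comes to 29.9 kcal/mol in electronic energy above the reactant at its lowest located minimum at M06-2X/def2-TZVP//B3LYP-D3(BJ)/def2-SVP in the gas phase.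

Now the product end of the path. I begin again at home, with a reaction energy that comes to 10.2 kcal/mol in electronic energy between the reactant and the product, each at its lowest located minimum at B3LYP-D3(BJ)/def2-SVP in the gas phase. I keep the same order of levels and note a reaction energy that comes to 9.8 kcal/mol in electronic energy between the reactant and the product, each at its lowest located minimum at PBE0-D3(BJ)/def2-SVP//B3LYP-D3(BJ)/def2-SVP in the gas phase. Beside it goes a reaction energy that comes to 11.4 kcal/mol in electronic energy between the reactant and the product, each at its lowest located minimum at ωB97X-D/def2-SVP//B3LYP-D3(BJ)/def2-SVP in the gas phase. The list ends with a reaction energy that comes to 7.2 kcal/mol in electronic energy between the reactant and the product, each at its lowest located minimum at M06-2X/def2-TZVP//B3LYP-D3(BJ)/def2-SVP in the gas phase.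

Now I set each barrier against the geometry's own level, in that same order. From B3LYP-D3(BJ)/def2-SVP to PBE0-D3(BJ)/def2-SVP//B3LYP-D3(BJ)/def2-SVP the barrier, counted from the reactant at its lowest located minimum, falls by 1.7 kcal/mol; both barriers are in electronic energy in the gas phase. Next in line, from B3LYP-D3(BJ)/def2-SVP to ωB97X-D/def2-SVP//B3LYP-D3(BJ)/def2-SVP the barrier, counted from the reactant at its lowest located minimum, rises by 2.2 kcal/mol; both barriers are in electronic energy in the gas phase. That leaves one level to place: from B3LYP-D3(BJ)/def2-SVP to M06-2X/def2-TZVP//B3LYP-D3(BJ)/def2-SVP the barrier, counted from the reactant at its lowest located minimum, rises by 1.9 kcal/mol; both barriers are in electronic energy in the gas phase.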